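`CC(C)[C@@:2]1(C)[C:3](C)=[CH:1][C:7]1=O`

C2 of the four-membered ring carries a methyl group and an isopropyl group, C3 beside it a methyl group, C1 one hydrogen, and C7 is the carbonyl carbon, joined to both C1 and C2. All of that stands in the step as drawn: `CC(C)[C@@:2]1(C)[C:3](C)=[CH:1][C:7]1=O>>CC(C)/[C:2](C)=[C:3](/C)[CH:1]=[C:7]=O`.

The step drawn here, read from left to right, is an electrocyclic ring opening of a cyclobutenone to a vinylketene.

What has to change? Reading both sides, C7-C2 breaks, C3-C2 rises to a double bond, C7-C1 rises to a double bond, and C1-C3 drops to a single bond. C2 ends up with its methyl and isopropyl groups on a double bond to C3, and C7 keeps its oxygen.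

That much the drawing settles. Two questions stay open: how high does the saddle point stand above the reactant, and how far does that figure differ from one level to another? The saddle point and the minima on both sides were optimised at B3LYP-D3(BJ)/def2-SVP; every other level here is a single point on those structures.

An energy means nothing until its terms are stated. Barriers are counted from the reactant at its lowest located minimum; unless something else is named they are given in electronic energy, in the gas phase, at B3LYP-D3(BJ)/def2-SVP.

What comes out of the level of the optimisation itself? The calculation arrives at a barrier in electronic energy above the reactant at its lowest located minimum at B3LYP-D3(BJ)/def2-SVP in the gas phase that comes to 29.8 kcal/mol. Is that figure a property of the step alone, or of the level too? The next single point brings a barrier in electronic energy above the reactant at its lowest located minimum at M06-2X/6-31G(d)//B3LYP-D3(BJ)/def2-SVP in the gas phase that comes to 33.7 kcal/mol. The remaining single point comes out with a barrier in electronic energy above the reactant at its lowest located minimum at ωB97X-D/6-311+G(d,p)//B3LYP-D3(BJ)/def2-SVP in the gas phase that comes to 34.5 kcal/mol.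

And the two sides themselves, with the saddle point set aside? The starting entry is a reaction energy in electronic energy between the separate, relaxed molecules of the two sides at B3LYP-D3(BJ)/def2-SVP in the gas phase that comes to 1.8 kcal/mol. The next level has a reaction energy in electronic energy between the separate, relaxed molecules of the two sides at M06-2X/6-31G(d)//B3LYP-D3(BJ)/def2-SVP in the gas phase that comes to 4.5 kcal/mol. The last entry is a reaction energy in electronic energy between the separate, relaxed molecules of the two sides at ωB97X-D/6-311+G(d,p)//B3LYP-D3(BJ)/def2-SVP in the gas phase that comes to 5.7 kcal/mol.

One thing remains to be asked of the saddle point: how large is each difference, taken level by level, from the geometry's own level? Going from B3LYP-D3(BJ)/def2-SVP to M06-2X/6-31G(d)//B3LYP-D3(BJ)/def2-SVP, in electronic energy in the gas phase, raises the barrier, counted from the reactant at its lowest located minimum, by 3.9 kcal/mol. For the remaining level, going from B3LYP-D3(BJ)/def2-SVP to ωB97X-D/6-311+G(d,p)//B3LYP-D3(BJ)/def2-SVP, in electronic energy in the gas phase, raises the barrier, counted from the reactant at its lowest located minimum, by 4.7 kcal/mol.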